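`Br/[CH:2]=[CH:1]/[CH:9]=[CH2:6].Clc1ccccc1[CH:8]=[O:5]`

Study notes, one step. Read the groups first: bromine sits on C2, at one end of the diene, and the other end, C6, is a bare methylene. C8 is the aldehyde carbon, O5 is its oxygen, and C8 carries a benzene ring with chlorine on a ring carbon ortho to C8. Drawn in full: `Br/[CH:2]=[CH:1]/[CH:9]=[CH2:6].Clc1ccccc1[CH:8]=[O:5]>>Clc1ccccc1[C@@H:8]1[CH2:6][CH:9]=[CH:1][C@@H:2](Br)[O:5]1`.

As drawn, from left to right, this step is a hetero-Diels-Alder reaction of a diene with a heterodienophile.

Two new bonds form, C6-C8 and C2-O5. C9-C1 gains double-bond character, C6-C9 and C1-C2 each drop to a single bond, and C8-O5 drops to a single bond. This is the exo path, and the reacting atoms form a ring of six atoms at the transition state.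

The forecaster judged an aromatic aldehyde a poor partner. It reasoned that conjugation with the ring would stabilise the pi bond that has to break. It also thought the carbonyl carbon would be less electrophilic than in a simple aliphatic aldehyde. The forecaster expected a demanding step with a barrier above that of a carbon-only case. For the overall energy, the forecaster reasoned that trading two pi bonds for two sigma bonds should pay, but that the strong carbonyl pi bond would shrink the gain. It expected the conjugation between carbonyl and ring to be lost as well. The forecaster concluded that the step would run downhill, by less than a carbon-only case would.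

Unless something else is named, barriers are counted from the separated molecules and given in electronic energy, in the gas phase, at ωB97M-V/def2-TZVP//B3LYP-D3(BJ)/def2-SVP. The climb to the saddle point comes out as a 24.7 kcal/mol barrier in electronic energy above the separated molecules at ωB97M-V/def2-TZVP//B3LYP-D3(BJ)/def2-SVP in the gas phase. As to that barrier, the blind forecast of 31.0 kcal/mol for the barrier in electronic energy above the separated molecules at ωB97M-V/def2-TZVP//B3LYP-D3(BJ)/def2-SVP in the gas phase proved 6.3 kcal/mol too high.

Now the kinds of energy. With zero-point energy included, the figure is a 26.5 kcal/mol barrier in electronic energy with zero-point energy above the separated molecules at ωB97M-V/def2-TZVP//B3LYP-D3(BJ)/def2-SVP in the gas phase. Enthalpy gives a 25.5 kcal/mol barrier in enthalpy above the separated molecules at ωB97M-V/def2-TZVP//B3LYP-D3(BJ)/def2-SVP in the gas phase.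

The quantity that enters a rate constant comes next: the height of the saddle point once all thermal terms are counted in.

The harmonic treatment gives a 40.1 kcal/mol barrier in free energy (harmonic, 1 atm) above the separated molecules at ωB97M-V/def2-TZVP//B3LYP-D3(BJ)/def2-SVP in the gas phase. The treatment of low modes brings a 41.1 kcal/mol barrier in free energy (low modes after Grimme, 1 atm) above the separated molecules at ωB97M-V/def2-TZVP//B3LYP-D3(BJ)/def2-SVP in the gas phase. Changing the standard state gives a 38.2 kcal/mol barrier in free energy (harmonic, 1 M) above the separated molecules at ωB97M-V/def2-TZVP//B3LYP-D3(BJ)/def2-SVP in the gas phase. With both changes in place, the calculation arrives at a 39.2 kcal/mol barrier in free energy (low modes after Grimme, 1 M) above the separated molecules at ωB97M-V/def2-TZVP//B3LYP-D3(BJ)/def2-SVP in the gas phase.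

Next, the level of theory. One set of structures, the saddle point and the minima on both sides as optimised at B3LYP-D3(BJ)/def2-SVP, gives a barrier in electronic energy above the separated molecules in the gas phase of 20.0 kcal/mol at B3LYP-D3(BJ)/def2-SVP, 29.3 kcal/mol at B3LYP/6-31G(d), 23.9 kcal/mol at ωB97X-D/def2-SVP and 24.7 kcal/mol at ωB97M-V/def2-TZVP. Counted against the geometry's own level, from B3LYP-D3(BJ)/def2-SVP to B3LYP/6-31G(d)//B3LYP-D3(BJ)/def2-SVP the barrier, counted from the separated molecules, rises by 9.3 kcal/mol; both barriers are in electronic energy in the gas phase. Likewise, from B3LYP-D3(BJ)/def2-SVP to ωB97X-D/def2-SVP//B3LYP-D3(BJ)/def2-SVP the barrier, counted from the separated molecules, rises by 3.9 kcal/mol; both barriers are in electronic energy in the gas phase.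

Last, where the step leads. The path ends with a -28.2 kcal/mol reaction energy in electronic energy between the minima at the two ends of the path at ωB97M-V/def2-TZVP//B3LYP-D3(BJ)/def2-SVP in the gas phase. The geometry's own level gives a -26.0 kcal/mol reaction energy in electronic energy between the minima at the two ends of the path at B3LYP-D3(BJ)/def2-SVP in the gas phase. The step also has a -31.9 kcal/mol reaction energy in electronic energy between the separate, relaxed molecules of the two sides at ωB97M-V/def2-TZVP//B3LYP-D3(BJ)/def2-SVP in the gas phase. The blind forecast of -20.0 kcal/mol for the reaction energy in electronic energy between the separate, relaxed molecules of the two sides at ωB97M-V/def2-TZVP//B3LYP-D3(BJ)/def2-SVP in the gas phase proved 11.9 kcal/mol too high.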